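What can be read off the drawing alone? The reaction `CO[c:7]1o[cH:6][cH:4][cH:8]1.c1coc(C[CH:3]=[O:2])n1>>CO[C@:7]12O[C@H:6]([CH:4]=[CH:8]1)[O:2][C@@H:3]2Cc1ncco1` joins two molecules. In `CO[c:7]1[cH:8][cH:4][cH:6]o1`, the methoxy group stands on C7 of the furan ring, and C6 is the carbon on the other side of the ring oxygen. In the partner, C3 is the aldehyde carbon and O2 its oxygen. Two bonds form, C7-C3 and C6-O2. C3-O2 drops to a single bond, and C8-C4 rises to a double bond.

What was changed? The aldehyde `[O:2]=[CH:3]Cc1ncco1` carries an oxazol-2-yl ring on the methylene next to C3. The aldehyde `[O:2]=[CH:3]Cc1ccco1` carries a 2-furyl ring on that same methylene. Neither ring stands on an atom that gains a bond: one saturated carbon lies between the ring and C3.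

What could a change at that position do? The forecaster reasoned that the saturated carbon would block conjugation with the carbonyl. It reasoned that the ring nitrogen would make the oxazole ring the more electron-poor of the two. That ring should then make C3 a little more electrophilic and the carbonyl a slightly better partner for the furan diene. The forecaster expected the effect to weaken through one saturated carbon. The forecaster concluded that the oxazol-2-yl member would have a marginally lower barrier, with a gap small enough to call the two barriers essentially the same.

Energies are given in electronic energy at ωB97M-V/def2-TZVP//B3LYP-D3(BJ)/def2-SVP in the gas phase and a barrier is counted from the separated molecules, unless something else is named. The blind forecast that the two barriers would come out about the same does not hold: the barrier in electronic energy above the separated molecules at ωB97M-V/def2-TZVP//B3LYP-D3(BJ)/def2-SVP in the gas phase for the oxazol-2-yl member, 21.1 kcal/mol, is lower than that for the 2-furyl member, 22.7 kcal/mol. As for the size of the gap, the blind forecast of 0.5 kcal/mol for the gap between the two barriers in electronic energy above the separated molecules at ωB97M-V/def2-TZVP//B3LYP-D3(BJ)/def2-SVP in the gas phase came out 1.1 kcal/mol too small. Read from one member to the other, the barrier in electronic energy above the separated molecules at ωB97M-V/def2-TZVP//B3LYP-D3(BJ)/def2-SVP in the gas phase of the oxazol-2-yl member lies 1.6 kcal/mol below that of the 2-furyl member.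

What has to be known about the transition states? In each member the reacting atoms form a ring of six atoms, endo. C3 stands next to the changed position. The bond to ask about is C7-C3, then C6-O2. Bond orders are Wiberg bond orders in the IAO basis and charges are IAO charges, at B3LYP-D3(BJ)/def2-SVP. How far has each bond come? C7-C3 is further along than C6-O2 at the transition state of the oxazol-2-yl member, and C7-C3 is further along than C6-O2 at the transition state of the 2-furyl member. Do the lengths and the charges at the reacting atoms tell the two members apart? The two members are about the same in the C7-C3 distance, the C6-O2 distance, the charge on C7, the charge on C6, the charge on C3 and the charge on O2, all at the transition state. Where on the path does the saddle point stand? The transition state is central in both members. And where does the step end? The reaction energy in electronic energy between the separate, relaxed molecules of the two sides at ωB97M-V/def2-TZVP//B3LYP-D3(BJ)/def2-SVP in the gas phase for the 2-furyl member, -3.5 kcal/mol, and that for the oxazol-2-yl member, -3.3 kcal/mol, are about the same.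

How far does the gap hang on the level of theory? For comparison, the barrier in electronic energy above the separated molecules at B3LYP-D3(BJ)/def2-SVP in the gas phase for the oxazol-2-yl member, 18.3 kcal/mol, is lower than that for the 2-furyl member, 20.6 kcal/mol.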